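`c1ccc([N+:8](=[CH2:9])[O-:4])cc1.C/[CH:6]=[CH:2]\C=O`

Five atoms make up the ring in which the bonds change: O4, N8, C9, C2 and C6. Nothing about that ring is to be taken on trust, so the drawing comes next: `c1ccc([N+:8](=[CH2:9])[O-:4])cc1.C/[CH:6]=[CH:2]\C=O>>C[C@H:6]1[O:4][N:8](c2ccccc2)[CH2:9][C@H:2]1C=O`. The step drawn here, read from left to right, is a 1,3-dipolar cycloaddition of a nitrone to an alkene.

Now the atoms, one at a time. In `c1ccc([N+:8](=[CH2:9])[O-:4])cc1`, C9 is double-bonded to N8, N8 carries the phenyl group and the positive charge, and O4, bonded to N8, carries the negative charge. In `C/[CH:6]=[CH:2]\C=O`, C2 and C6 share the double bond; C2 bears the formyl group and C6 the methyl group. Joining the two partners closes the ring at two places. Two bonds form, C9-C2 and O4-C6. C9-N8 drops to a single bond, and C2-C6 drops to a single bond. N8-O4 is drawn single on both sides of the arrow. The drawing leaves the energies and the order of these changes open.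

Any number needs its terms. The level is B3LYP-D3(BJ)/def2-SVP in the gas phase, the energies are given in electronic energy and a barrier is counted from the complex of the two partners, unless something else is named. Bond orders need theirs too: the bond orders are of Wiberg's kind, in the IAO basis.

How far apart do C9 and C2 stand, and O4 and C6? 3% into the stretch of the path in which the bonds change, the electronic energy at B3LYP-D3(BJ)/def2-SVP in the gas phase stands at 5.1 kcal/mol above the complex of the two partners; C9-C2 is 2.84 Å long (bond order 0.05), O4-C6 is 2.53 Å long (0.07).

Where along that stretch does the transition state lie? 49% of the stretch of the path in which the bonds change lies before the transition state. The optimised transition state is exo, with the formyl group as reference, and s-trans.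

How high is that saddle point? The calculation gives a barrier of 11.5 kcal/mol at B3LYP-D3(BJ)/def2-SVP in the gas phase, in electronic energy, above the complex of the two partners. Beside it stands a barrier of 13.4 kcal/mol at ωB97M-V/def2-TZVP//B3LYP-D3(BJ)/def2-SVP in the gas phase, in electronic energy, above the complex of the two partners.

How far have the bond changes come at that saddle point? Judged by how far the bond changes have come at the transition state, 35% on average (under 40% early, over 60% late), the transition state is early; the per cent of the stretch says where it lies on the way, which is another measure. Has one of the two new bonds got ahead of the other there? At the transition state, O4-C6 and C9-C2 are about equally far along.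

Is that a passing coincidence, or do the two bonds change one after the other elsewhere on the path? Along the path O4-C6 and C9-C2 change together. The path has a single stage. At what point does each new bond reach its midpoint? O4-C6 is half changed at 58% of the stretch of the path in which the bonds change, and C9-C2 is half changed at 61% of that stretch.

Look again at C9 and C2, and at O4 and C6: what remains of the gaps between them? 96% into the stretch of the path in which the bonds change, the electronic energy at B3LYP-D3(BJ)/def2-SVP in the gas phase stands at 16.3 kcal/mol below the complex of the two partners; C9-C2 is 1.63 Å long (bond order 0.90), O4-C6 is 1.55 Å long (0.86). At 96% of that stretch the path is not yet at its end: the energy there lies 5.4 kcal/mol above the minimum at the product end of the path. The calculation assigns the step a -21.7 kcal/mol reaction energy at B3LYP-D3(BJ)/def2-SVP in the gas phase, in electronic energy, between the minima at the two ends of the path.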